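Student: Can you take me through this reaction, from the two starting molecules to the ring that comes out of it?

Tutor: Gladly. We begin at the reactant end of the path, with every bond as it stands on the left of the drawing: `O=[C:8]=[C:1](F)F.C1COC([C:5]#[CH:3])O1>>O=[C:8]1[C:1](F)(F)[C:5](C2OCCO2)=[CH:3]1`. The step drawn here, read from left to right, is a [2+2] cycloaddition of a ketene with an alkyne to a cyclobutenone.

Read the left side atom by atom. In the ketene, C8 carries the oxygen through a double bond and is joined by a second double bond to C1. C1 carries the two fluorines. In the alkyne, C3 bears the hydrogen and is joined through a triple bond to C5, which carries the substituent. That substituent is a five-membered ring of three carbons and two oxygens, attached through the carbon that stands between the two oxygens.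

Now the right side. It holds a four-membered ring made of carbon alone. Going round it we meet C8, C1, C5 and C3. Two bonds form to close it: C1-C5 joins the carbon with the fluorines to the alkyne carbon with the substituent, and C8-C3 joins the carbon with the oxygen to the alkyne carbon with the hydrogen. C1-C8 drops to a single bond, and C3-C5 ends as the double bond of the ring. The two distances to watch are therefore C1-C5 and C8-C3.

Two conventions for what comes next. Unless the sentence names something else, read every energy as electronic energy at B3LYP-D3(BJ)/def2-SVP in the gas phase and every barrier as measured from the complex of the two partners. Bond orders are Wiberg bond orders in the IAO basis.

Look at the atom pairs C1 and C5, and C8 and C3: at 1% of the stretch of the path in which the bonds change, the electronic energy at B3LYP-D3(BJ)/def2-SVP in the gas phase is 4.8 kcal/mol above the complex of the two partners, with C1-C5 at 2.95 Å (bond order 0.02), C8-C3 at 2.42 Å (0.10).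

Where does the transition state lie on this stretch? The transition state is reached at 18% of the stretch of the path in which the bonds change. The climb to that saddle point comes out as a barrier of 8.0 kcal/mol in electronic energy above the complex of the two partners at B3LYP-D3(BJ)/def2-SVP in the gas phase. Beside it stands a barrier of 10.3 kcal/mol in electronic energy above the complex of the two partners at ωB97M-V/def2-TZVP//B3LYP-D3(BJ)/def2-SVP in the gas phase.

Which of the two new bonds has come further at that saddle point? At the transition state, C1-C5 is less advanced than C8-C3. How far have the two forming bonds come there in bond order? The two forming bonds have made 21% of their change in bond order at the transition state, on average: by that measure (under 40% early, over 60% late) it is early; where it lies on the way, in per cent of the stretch, is another measure.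

Do C1-C5 and C8-C3 change together, or one after the other? Along the path C8-C3 changes before C1-C5. By what point of the stretch has each reached the middle of its change? C8-C3 has made half of its change by 23% of the stretch of the path in which the bonds change, and C1-C5 has made half of its change by 65% of that stretch. The path runs in two stages through a single transition state, with no minimum between them.

Return once more to C1-C5 and C8-C3: at 99% of the stretch of the path in which the bonds change, the electronic energy at B3LYP-D3(BJ)/def2-SVP in the gas phase is 38.0 kcal/mol below the complex of the two partners, with C1-C5 at 1.67 Å (bond order 0.87), C8-C3 at 1.49 Å (1.01). At 99% of that stretch the path is not yet at its end: the energy there lies 30.7 kcal/mol above the minimum at the product end of the path. The calculation gives a reaction energy of -68.7 kcal/mol in electronic energy between the minima at the two ends of the path at B3LYP-D3(BJ)/def2-SVP in the gas phase.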